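Which bonds change in the step `C=[C:3](N)/[N:5]=[C:6](/N)[N:4](C)C>>C=[C:3](N)[N:4](C)C.N[C:6]#[N:5]`, and how high is its barrier? In the reactant `C=[C:3](N)/[N:5]=[C:6](/N)[N:4](C)C`, C3 bears a methylene end through a double bond, an amino group and N5, while C6 bears an amino group, the dimethylamino nitrogen N4 and N5. Three nitrogens surround C6. N5 carries no hydrogen and links C3 to C6. The bonds that change in this step: a carbon-nitrogen bond forms, two carbon-nitrogen bonds break and a carbon-nitrogen double bond becomes a triple bond; the members of its class, steps that start from one molecule, drawn from a public data set and recomputed here, share this pattern. The sorting looks at the changing bonds and at which of them share an atom, at nothing beyond in the molecule; the members hold up to 9 non-hydrogen atoms.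

The reacting atoms lie along one chain as drawn: C3, N5, C6, N4. In it, C3-N5 and N4-C6 are single bonds and C6-N5 is a double bond. C3 and N4 stand at the two ends of this chain, with no bond between them in the reactant. C3-N5 breaks and N4-C6 breaks. N4-C3 forms between the ends of the chain, and C6-N5 rises to a triple bond. At the saddle point the reacting atoms form a ring of four atoms: C3, N5, C6 and N4. The step gives two molecules. In `C=[C:3](N)[N:4](C)C` the new bond N4-C3 links the dimethylamino group to C3, which now bears two nitrogens and its methylene end. In `[N:5]#[C:6]N` C6 bears the amino group and N5 alone, and N5 is a terminal nitrogen with the triple bond as its one bond.

One level throughout, B3LYP-D3(BJ)/def2-SVP, geometries and harmonic frequencies included; 298.15 K, an ideal gas at 1 atm; in this class one molecule passes through the saddle point; each barrier is taken from the minimum at the reactant end of the path. A Gibbs free energy of activation adds to the electronic barrier the changes in zero-point energy, thermal enthalpy and, times minus the temperature, entropy. -1.2 kcal/mol: that is the correction of this step, whose barrier is 77.7 kcal/mol in electronic energy and 76.5 kcal/mol in free energy. The class is counted over 36 steps: their median correction is -1.9 kcal/mol, and four in five of them fall between -2.9 kcal/mol and -1.0 kcal/mol; the step told here lies inside that range. Taking 1.9 kcal/mol off the electronic barrier of each of these steps gave the one in free energy to within 1.0 kcal/mol in at least four cases in five: the margin to keep. The rule's answer for this step is 75.8 kcal/mol, the calculated barrier 76.5 kcal/mol; they part by 0.7 kcal/mol: inside the margin.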